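`C/[N:5]=[N+:3](\C)[N-:4]C(=O)C(F)F.CO[C:6]#[CH:9]`

Study notes, starting from the groups. N4 carries the difluoroacetyl group and a formal negative charge. N3, in the middle, carries a methyl and the formal positive charge. N5, at the other end, carries a methyl and the drawn double bond to N3. On the alkyne, C6 bears the methoxy group and C9 is the terminal carbon with its hydrogen. Drawn out, the step is `C/[N:5]=[N+:3](\C)[N-:4]C(=O)C(F)F.CO[C:6]#[CH:9]>>CO[C:6]1=[CH:9][N:5](C)[N:3](C)[N:4]1C(=O)C(F)F`. The step drawn here, read from left to right, is a 1,3-dipolar cycloaddition of an azimine to an alkyne. N5-C9 and N4-C6 are the new bonds, and they close a five-membered ring with N3 inside it. N5-N3 drops to a single bond.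

From the structures one would expect a reactive dipole, with a weak nitrogen framework and a small frontier-orbital gap. The forecaster reasoned that the acyl group on N4 would lower the dipole's empty orbital, and it reasoned that the methoxy group would raise the alkyne's filled orbital. The forecaster argued that the negative charge on N4 would pair with an electrophilic C6. Both effects should pull the barrier down. Two strong carbon-nitrogen sigma bonds should replace one alkyne pi bond and the weak nitrogen-nitrogen pi bond of the dipole. Lost delocalization in the dipole should offset part of that gain. A trade of this kind should still make the step exothermic.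

Time for energies: what follows is electronic energy at ωB97M-V/def2-TZVP on geometries from B3LYP-D3(BJ)/def2-SVP in the gas phase wherever nothing else is named, with each barrier counted from the separated molecules. For the climb itself, the calculation reaches a barrier in electronic energy above the separated molecules at ωB97M-V/def2-TZVP//B3LYP-D3(BJ)/def2-SVP in the gas phase that comes to 11.6 kcal/mol. The blind forecast of 13.0 kcal/mol for the barrier in electronic energy above the separated molecules at ωB97M-V/def2-TZVP//B3LYP-D3(BJ)/def2-SVP in the gas phase was 1.4 kcal/mol too high, which counts as a hit.

Next, the kinds of energy, one at a time. Zero-point energy gives a barrier in electronic energy with zero-point energy above the separated molecules at ωB97M-V/def2-TZVP//B3LYP-D3(BJ)/def2-SVP in the gas phase that comes to 12.4 kcal/mol. Enthalpy comes with a barrier in enthalpy above the separated molecules at ωB97M-V/def2-TZVP//B3LYP-D3(BJ)/def2-SVP in the gas phase that comes to 11.9 kcal/mol.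

The free energy of activation is the difference in Gibbs free energy between the transition state and the separated reactants, at a given temperature and standard state.

The harmonic treatment yields a barrier in free energy (harmonic, 1 atm) above the separated molecules at ωB97M-V/def2-TZVP//B3LYP-D3(BJ)/def2-SVP in the gas phase that comes to 25.8 kcal/mol. Treating the low modes differently leaves a barrier in free energy (low modes after Grimme, 1 atm) above the separated molecules at ωB97M-V/def2-TZVP//B3LYP-D3(BJ)/def2-SVP in the gas phase that comes to 26.0 kcal/mol. Changing the standard state gives a barrier in free energy (harmonic, 1 M) above the separated molecules at ωB97M-V/def2-TZVP//B3LYP-D3(BJ)/def2-SVP in the gas phase that comes to 23.9 kcal/mol. Both changes at once give a barrier in free energy (low modes after Grimme, 1 M) above the separated molecules at ωB97M-V/def2-TZVP//B3LYP-D3(BJ)/def2-SVP in the gas phase that comes to 24.1 kcal/mol.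

Now the same geometries under other methods. Side by side, with the saddle point and the minima on both sides kept as optimised at B3LYP-D3(BJ)/def2-SVP, the barrier in electronic energy above the separated molecules in the gas phase comes to 3.1 kcal/mol at B3LYP-D3(BJ)/def2-SVP, 11.1 kcal/mol at B3LYP/6-31G(d), 10.0 kcal/mol at B3LYP-D3(BJ)/def2-TZVP and 11.6 kcal/mol at ωB97M-V/def2-TZVP. Taking the shifts one at a time, in electronic energy in the gas phase, the change from B3LYP-D3(BJ)/def2-SVP to B3LYP/6-31G(d)//B3LYP-D3(BJ)/def2-SVP raises the barrier, counted from the separated molecules, by 8.0 kcal/mol. Likewise, in electronic energy in the gas phase, the change from B3LYP-D3(BJ)/def2-SVP to B3LYP-D3(BJ)/def2-TZVP//B3LYP-D3(BJ)/def2-SVP raises the barrier, counted from the separated molecules, by 6.9 kcal/mol.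

Last, where the step leads. The step ends on a reaction energy of -51.4 kcal/mol in electronic energy between the minima at the two ends of the path at ωB97M-V/def2-TZVP//B3LYP-D3(BJ)/def2-SVP in the gas phase. It also carries a reaction energy of -51.5 kcal/mol in electronic energy between the minima at the two ends of the path at B3LYP-D3(BJ)/def2-SVP in the gas phase. It shows a reaction energy of -68.1 kcal/mol in electronic energy between the separate, relaxed molecules of the two sides at ωB97M-V/def2-TZVP//B3LYP-D3(BJ)/def2-SVP in the gas phase. The blind forecast of -58.0 kcal/mol for the reaction energy in electronic energy between the separate, relaxed molecules of the two sides at ωB97M-V/def2-TZVP//B3LYP-D3(BJ)/def2-SVP in the gas phase was 10.1 kcal/mol too high.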